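`N#CC[N:4]=[N+:8]=[N-:1].COC(=O)O[CH:2]=[C:5](C)C`

What does the barrier of this one step come to at each level of theory when all levels share the geometries of a single optimisation?

The azide nitrogen N4 carries a cyanomethyl group, and N8 stands between N4 and the terminal N1. On the alkene, C2 carries one hydrogen and the oxygen of a methyl carbonate group, while C5 carries two methyl groups. The reaction as drawn is `N#CC[N:4]=[N+:8]=[N-:1].COC(=O)O[CH:2]=[C:5](C)C>>COC(=O)O[C@@H:2]1[N:4](CC#N)[N:8]=[N:1][C:5]1(C)C`. As drawn, from left to right, this step is a 1,3-dipolar cycloaddition of an azide to an alkene. Two bonds form, N4-C2 and N1-C5. N4-N8 drops to a single bond, and C2-C5 drops to a single bond. In the product, C2, N4, N8, N1 and C5 make up a ring of five atoms. At the saddle point the reacting atoms form a ring of five atoms.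

The saddle point and the minima on both sides were optimised at B3LYP-D3(BJ)/def2-SVP in the gas phase, and every other level is a single point on those geometries. How high does this saddle point stand above the separated molecules? What does each other level do to that number? What reaction energy goes with each level?

What follows is electronic energy at B3LYP-D3(BJ)/def2-SVP in the gas phase, with each barrier counted from the separated molecules, wherever nothing else is named. The shifts come first. For the basis set alone, in electronic energy in the gas phase, the change from B3LYP-D3(BJ)/def2-SVP to B3LYP-D3(BJ)/def2-TZVP//B3LYP-D3(BJ)/def2-SVP raises the barrier, counted from the separated molecules, by 5.5 kcal/mol. The next level differs in basis set and in the dispersion term: in electronic energy in the gas phase, the change from B3LYP-D3(BJ)/def2-SVP to B3LYP/6-31G(d)//B3LYP-D3(BJ)/def2-SVP raises the barrier, counted from the separated molecules, by 9.2 kcal/mol. With the basis set kept and another functional in place, in electronic energy in the gas phase, the change from B3LYP-D3(BJ)/def2-SVP to PBE0-D3(BJ)/def2-SVP//B3LYP-D3(BJ)/def2-SVP moves the barrier, counted from the separated molecules, by 0.7 kcal/mol: the two values count as about the same. A further functional on that basis set gives this case: in electronic energy in the gas phase, the change from B3LYP-D3(BJ)/def2-SVP to ωB97X-D/def2-SVP//B3LYP-D3(BJ)/def2-SVP raises the barrier, counted from the separated molecules, by 5.0 kcal/mol. The final level changes both functional and basis set: in electronic energy in the gas phase, the change from B3LYP-D3(BJ)/def2-SVP to M06-2X/def2-TZVP//B3LYP-D3(BJ)/def2-SVP raises the barrier, counted from the separated molecules, by 10.2 kcal/mol.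

The barriers themselves run through the same levels. The series opens with a barrier of 8.7 kcal/mol above the separated molecules, in electronic energy at B3LYP-D3(BJ)/def2-SVP in the gas phase. Next comes a barrier of 14.2 kcal/mol above the separated molecules, in electronic energy at B3LYP-D3(BJ)/def2-TZVP//B3LYP-D3(BJ)/def2-SVP in the gas phase. Then stands a barrier of 17.9 kcal/mol above the separated molecules, in electronic energy at B3LYP/6-31G(d)//B3LYP-D3(BJ)/def2-SVP in the gas phase. The series continues with a barrier of 9.4 kcal/mol above the separated molecules, in electronic energy at PBE0-D3(BJ)/def2-SVP//B3LYP-D3(BJ)/def2-SVP in the gas phase. After that comes a barrier of 13.7 kcal/mol above the separated molecules, in electronic energy at ωB97X-D/def2-SVP//B3LYP-D3(BJ)/def2-SVP in the gas phase. It closes with a barrier of 18.9 kcal/mol above the separated molecules, in electronic energy at M06-2X/def2-TZVP//B3LYP-D3(BJ)/def2-SVP in the gas phase.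

Now the reaction energies, in the same order. The series opens with a reaction energy of -35.9 kcal/mol between the separate, relaxed molecules of the two sides, in electronic energy at B3LYP-D3(BJ)/def2-SVP in the gas phase. Next comes a reaction energy of -28.0 kcal/mol between the separate, relaxed molecules of the two sides, in electronic energy at B3LYP-D3(BJ)/def2-TZVP//B3LYP-D3(BJ)/def2-SVP in the gas phase. Then stands a reaction energy of -26.9 kcal/mol between the separate, relaxed molecules of the two sides, in electronic energy at B3LYP/6-31G(d)//B3LYP-D3(BJ)/def2-SVP in the gas phase. The series continues with a reaction energy of -42.7 kcal/mol between the separate, relaxed molecules of the two sides, in electronic energy at PBE0-D3(BJ)/def2-SVP//B3LYP-D3(BJ)/def2-SVP in the gas phase. After that comes a reaction energy of -42.5 kcal/mol between the separate, relaxed molecules of the two sides, in electronic energy at ωB97X-D/def2-SVP//B3LYP-D3(BJ)/def2-SVP in the gas phase. It closes with a reaction energy of -35.5 kcal/mol between the separate, relaxed molecules of the two sides, in electronic energy at M06-2X/def2-TZVP//B3LYP-D3(BJ)/def2-SVP in the gas phase.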